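Which bonds change in this step, and what is its barrier: `FC(F)(F)c1ccc([C:2](/[CH:7]=[CH:8]\[CH3:1])=[O:5])cc1>>FC(F)(F)c1ccc(/[C:2](=[CH:7]/[CH:8]=[CH2:1])[OH:5])cc1`?

The bond to be made is H1-O5, and the bond to be broken is H1-C1. As drawn, from left to right, this step is a [1,5] sigmatropic shift of hydrogen from a methyl group, cis to the carbonyl group, to the oxygen of an enone or enal, giving a dienol. Let us go through the reactant patiently, starting at the oxygen. O5 is the carbonyl oxygen of a ketone, and it is double-bonded to C2. Besides O5, C2 bears a benzene ring and C7. That benzene ring carries a trifluoromethyl group para to C2. C7 and C8 are joined by the carbon-carbon double bond of the enone, and each of them bears one hydrogen. C8 also bears C1, the methyl carbon, and H1 is one of the three hydrogens on C1. The chain therefore runs O5, C2, C7, C8, C1, with H1 at the end opposite O5. Neither molecule carries a formal charge as drawn.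

In the product, O5 bears the former H1 as a new hydroxyl group, and C1 is a methylene end with two hydrogens. C1-C8 rises to a double bond, and C7-C2 rises to a double bond. C8-C7 drops to a single bond, and C2-O5 drops to a single bond. C2 now bears the hydroxyl oxygen, the benzene ring and its double bond to C7.

The geometries come from B3LYP-D3(BJ)/def2-SVP; the barriers, electronic energies in the gas phase, count from the reactant at its lowest located minimum. +1.1 kcal/mol: by so much this step's barrier moves from B3LYP-D3(BJ)/def2-SVP, 27.1 kcal/mol, to B3LYP-D3(BJ)/def2-TZVP, 28.2 kcal/mol. Over 225 steps of the class, computed alike, that change has a median of +1.1 kcal/mol; its middle eight tenths run from +0.7 kcal/mol to +1.7 kcal/mol: this step lies inside that span. For a next step computed alike, put the B3LYP-D3(BJ)/def2-TZVP barrier at the B3LYP-D3(BJ)/def2-SVP barrier plus the class's median, allowance 0.6 kcal/mol: eight of ten or more of the counted steps lay inside. Left as it stands, this step's 27.1 kcal/mol at B3LYP-D3(BJ)/def2-SVP lies 1.1 kcal/mol from its barrier at B3LYP-D3(BJ)/def2-TZVP; counting the median in, the sum is 28.2 kcal/mol, the distance 0.0 kcal/mol: within the allowance. This step is itself among the 225 steps counted.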